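`COC(=O)[CH:3]=[N+:8]=[N-:9].FC(F)(F)[C:6]#[CH:7]>>COC(=O)[C@@H:3]1[N:8]=[N:9][CH:7]=[C:6]1C(F)(F)F`

`c1ccc([CH:3]=[N+:8]=[N-:9])cc1.FC(F)(F)[C:6]#[CH:7]>>FC(F)(F)[C:6]1=[CH:7][N:9]=[N:8][C@@H:3]1c1ccccc1`

Read from left to right, both reactions drawn here are of one class: each is a 1,3-dipolar cycloaddition of a diazo compound to an alkyne.

What stays the same in both: the partner is a terminal alkyne, with a trifluoromethyl group on C6 and a hydrogen on C7, and the diazo chain runs C3, N8, N9. C3 carries one hydrogen, N8 sits in the middle with a formal plus charge, and N9 sits at the end with a formal minus charge. The bond changes are shared too. Two bonds form, C3-C6 and N9-C7, and nothing splits off, so every atom of both molecules ends up in the product. C3-N8 drops to a single bond, and the triple bond C6-C7 drops to a double bond.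

The one change is the group on C3. The methoxycarbonyl member has an ester group there, attached through its carbonyl carbon; the phenyl member has a benzene ring, attached through one ring carbon. In each case the group sits directly on C3, an atom that gains a bond.

Each product is a neutral ring of five atoms: C3, N8, N9, C7, C6. It holds a nitrogen-nitrogen double bond and a carbon-carbon double bond. C3 is the one saturated ring atom, bearing its hydrogen and the varied group, and the trifluoromethyl group stands on the neighbouring C6.

Every barrier below is an electronic energy at B3LYP-D3(BJ)/def2-SVP; each structure is the one optimised in the gas phase, with the solvent model added by a single-point calculation; both members' barriers are counted from the separated molecules; which barrier is the lower is said only for gaps over 1.0 kcal/mol. The methoxycarbonyl member comes to a barrier of 10.1 kcal/mol in the gas phase, the phenyl member to one of 6.4 kcal/mol; between the two lies a gap of 3.7 kcal/mol, the phenyl member being the lower. In a conductor-like polarizable continuum model of acetonitrile the calculation gives 11.6 kcal/mol for the methoxycarbonyl member and 7.6 kcal/mol for the phenyl member; the gap is 4.0 kcal/mol, and the lower barrier is the phenyl member's. The barriers move by +1.5 kcal/mol for the methoxycarbonyl member and by +1.2 kcal/mol for the phenyl member between the gas phase and the conductor-like model of acetonitrile; the phenyl member's barrier less the methoxycarbonyl member's makes a gap of -3.7 kcal/mol before the change and of -4.0 kcal/mol after, a move of 0.3 kcal/mol. Across 326 counted pairs of 312 reactions in this class, the same change of medium moves a barrier by 1.5 kcal/mol in the median and a pair's gap by 0.6 kcal/mol, sizes without sign; eight of ten gaps move by 1.4 kcal/mol or less; counted over the 225 pairs whose gap is called in the gas phase: the same order in the conductor-like model of acetonitrile in 203, the other order in 1, too close to call in 21; the count takes in this pair too. Turning to a further pair of the class, the gap in the gas phase stands for the gap in the conductor-like model of acetonitrile, give or take 1.4 kcal/mol in eight cases of ten; against a gap's 0.6 kcal/mol, a barrier's own median move is 1.5 kcal/mol: twice as much or more; the 1.4 kcal/mol comes from the spread of the gaps' moves and says nothing of the error of the continuum model. The gap of this pair moves by 0.3 kcal/mol, which lies within the 1.4 kcal/mol that covers eight cases of ten; the order of the two holds, with the phenyl member the lower in the gas phase as in the conductor-like model of acetonitrile.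

How often such an estimate holds was counted on some computed cases of the class; for further cases it may hold less often.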